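Note to self: the forecaster had the two structures, the list of bonds that change, the level, the medium and the questions, and it had no number from the calculation. The step as drawn is `C=C(C)[CH:7]([C:9](O)=[CH2:3])[NH2:2]>>[H]/[N:2]=[C:7](\C(=C)C)[CH:9](O)[CH3:3]`.

Reading the two sides: C7 carries N2, H7, an isopropenyl group and the enol carbon C9. C9 bears the hydroxyl group and is double-bonded to C3, the methylene end. On the product side C7 is an imine carbon, and C9 is the carbon of a secondary alcohol with C3 as its methyl group. H7 moves from C7 to C9, and H2 moves from N2 to C3. So C9-H7 and C3-H2 form, while C7-H7 and N2-H2 break. C7-N2 rises to a double bond, and C9-C3 drops to a single bond.

The forecaster reasoned that a hydrogen shifting between two neighbouring carbons would have to bridge them with poor overlap. It thought the nitrogen lone pair and the enol oxygen would help somewhat. The forecaster judged that the bridging cost would still fix its figure for the barrier. It pictured H7 roughly midway between C7 and C9 at the saddle point, and it sized the stretch of C7-H7 from that. It expected N2-H2 to be strongly stretched as well, since that transfer would be coupled to the same pi reorganisation. The forecaster reasoned that the reaction would be close to thermoneutral, and that the transition state should therefore sit near the middle of the path.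

Now the computed saddle point, starting with the bond that H7 leaves. The calculation has a C7-H7 distance of 1.11 Å at the reactant end of the path and a C7-H7 distance of 1.13 Å at the transition state. The forecast of 1.35 Å for C7-H7 was 0.22 Å too long. Then the bond that H2 leaves, with an N2-H2 distance of 1.02 Å at the reactant end of the path and an N2-H2 distance of 1.77 Å at the transition state. The forecast of 1.35 Å for N2-H2 was 0.42 Å too short. The two new contacts are worth writing down here too: the optimised structure has a C3-H2 distance of 1.20 Å and a C9-H7 distance of 2.01 Å.

With the geometry in hand, the height of the climb comes next. Unless something else is named, an energy here is an electronic energy at ωB97M-V/def2-TZVP on geometries from B3LYP-D3(BJ)/def2-SVP in the gas phase, and a barrier is counted from the minimum at the reactant end of the path. The barrier in electronic energy above the minimum at the reactant end of the path in the gas phase, always with the saddle point and the minima on both sides as optimised at B3LYP-D3(BJ)/def2-SVP, comes to 65.5 kcal/mol at B3LYP-D3(BJ)/def2-SVP, 70.1 kcal/mol at M06-2X/def2-TZVP and 67.9 kcal/mol at ωB97M-V/def2-TZVP. The blind forecast of 68.0 kcal/mol for the barrier in electronic energy above the minimum at the reactant end of the path at ωB97M-V/def2-TZVP//B3LYP-D3(BJ)/def2-SVP in the gas phase was 0.1 kcal/mol too high, which counts as a hit.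

Last question: where on the path the saddle point stands. By bond order is meant the Wiberg bond order in the IAO basis, by charge the IAO charge, at B3LYP-D3(BJ)/def2-SVP. At the saddle point the hydrogen bound for C3 shows N2-H2 with a bond order of 0.21 at the transition state and C3-H2 with a bond order of 0.69. The hydrogen bound for C9 shows C7-H7 with a bond order of 0.82 and C9-H7 with a bond order of 0.06. The two bonds between heavy atoms stand at C7-N2 with a bond order of 1.16 and C9-C3 with a bond order of 1.24.

As progress, for the transfer from nitrogen, N2-H2 has covered 77% of the way to its product bond order, and C3-H2 has covered 72% of the way to its product bond order. For the transfer between the carbons, C7-H7 has covered 10% of the way to its product bond order, and C9-H7 has covered 7% of the way to its product bond order. Along the path N2-H2 changes before C7-H7. Along the path N2-H2 and C3-H2 change together, and along the path C7-H7 and C9-H7 change together. The path runs in two stages through a single transition state, with no minimum between them. For the step as a whole, on average the four forming and breaking bonds stand at 42% of their change in bond order at the transition state, and the calculation adds a synchronicity of 0.47 at the transition state. The blind forecast that the transition state would be central holds: the transition state is central.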